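`CO[B:5](OC)[CH2:6][C:3]#[CH:1].FC[CH:9]=[O:2]>>CO[B:5](OC)[O:2][C@@H:9](CF)[CH:1]=[C:3]=[CH2:6]`

`CO[B:5](OC)[CH2:6][C:3]#[CH:1].c1coc(C[CH:9]=[O:2])n1>>CO[B:5](OC)[O:2][C@H:9](Cc1ncco1)[CH:1]=[C:3]=[CH2:6]`

The two reactions shown share their class: either one, taken from left to right as drawn, is a propargylboration of an aldehyde, in which the far end of the triple bond takes the carbonyl carbon over a ring of six.

Shared by the two: the left-hand side of each holds the boron compound `CO[B:5](OC)[CH2:6][C:3]#[CH:1]` and an aldehyde, and the reacting atoms carry the same labels in both. In the boron compound, B5 bears two methoxy groups and the methylene carbon C6; C6 is bonded to C3, and C3 is triple-bonded to the terminal carbon C1. In the aldehyde, C9 is the carbonyl carbon and O2 its oxygen. The right-hand side of each is one molecule. Two bonds are new there: C1-C9 and B5-O2. One is gone: C6-B5. O2-C9 drops to a single bond. C1-C3 is drawn double where it was triple, and C3-C6 rises to a double bond, with C6 a methylene end.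

The one changed group stands on the aldehyde's other carbon, the methylene carbon bonded to C9. In the fluoro member that carbon bears a fluorine atom. In the oxazol-2-yl member it bears an oxazol-2-yl ring of five atoms, joined through the ring carbon between nitrogen and oxygen. So on the left-hand side the group is on the atom next to C9, with none of the changing bonds on that atom. On the right-hand side that carbon is still next to C9, and C9 is what links it to C1 and O2.

The reaction energies compared come from the single level B3LYP-D3(BJ)/def2-SVP, for the gas phase; the same structures, optimised at B3LYP-D3(BJ)/def2-SVP, are used for both kinds of energy, and the harmonic frequencies come from that level; a difference of 1.0 kcal/mol or less is too close to call; above that, the lower reaction energy is the more negative or less positive one; either member's reaction energy is a difference between the separate, relaxed molecules of the two sides: right-hand side less left-hand side; in the free energies the temperature is 298.15 K and each molecule is an ideal gas at 1 atm; two molecules end as one in both reactions: translation and rotation are given up for vibration, a loss of entropy that the free energy counts and the electronic energy does not.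

Taken in electronic energy, the reaction energy is -51.7 kcal/mol in the fluoro member's case and -52.1 kcal/mol in the oxazol-2-yl member's: a difference of 0.4 kcal/mol, too close to call.

In free energy the reaction energy of the fluoro member is -36.1 kcal/mol and that of the oxazol-2-yl member -34.9 kcal/mol, so that the fluoro member lies 1.2 kcal/mol lower.

On paper, the oxazol-2-yl member's reaction forwards and the fluoro member's backwards add up to an exchange, whose energy is the oxazol-2-yl member's reaction energy less the fluoro member's.

On going from electronic energy to free energy the reaction energy of the fluoro member shifts by +15.6 kcal/mol, the one of the oxazol-2-yl member by +17.2 kcal/mol; the difference between the two changes by 1.6 kcal/mol, from -0.4 kcal/mol to +1.2 kcal/mol.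

From 41 reactions of this class 37 pairs were formed and counted: the median shift of a reaction energy is 16.4 kcal/mol in size, the median change of a difference 1.0 kcal/mol; eight in ten differences change by 1.3 kcal/mol or less; of 26 pairs with a lower member in electronic energy, that member is still the lower in free energy in 23, the other one in none, and the call is too close in 3; this pair is one of the pairs counted for the class.

For a pair of the class that was not counted, the difference in electronic energy is kept as the estimate in free energy, with 1.3 kcal/mol either way covering eight cases out of ten; in 23 of the 26 ranked pairs the lower member stays the same; a difference changes by 1.0 kcal/mol in the median, a reaction energy on its own shifts by 16.4 kcal/mol: at least twice as much; agreement between the two settings is counted; the accuracy of the harmonic treatment is a separate matter.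

This pair: a change of 1.6 kcal/mol in the difference, outside the 1.3 kcal/mol that covers eight pairs in ten; the call is too close in electronic energy; in free energy the lower reaction energy belongs to the fluoro member.

How often such an estimate holds was counted on some computed cases of the class; for further cases it may hold less often.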